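Two bonds have to break in `CCOC(=O)[C@H]1[C@H](C)[C@@H:3]2[N:9]=[N:6][C@@:1]1(C)[N:2]=[N:7]2>>CCOC(=O)[C@H]1[C@H](C)[CH:3]=[N:9][N:6]=[C:1]1C.[N:7]#[N:2]`: C1-N2 and N7-C3. Nothing new has to be joined between atoms that start apart. Three further bonds in the ring change as drawn: C1-N6 rises to a double bond, C3-N9 rises to a double bond, and N9-N6 drops to a single bond. N2-N7, drawn double in the reactant, stands as a triple bond in the departing molecule. What stays behind is a six-membered ring holding C1, N6, N9 and C3 in a row, with the methyl group still on C1 and the ester group still on its neighbouring carbon.

As drawn, from left to right, this step is a retro-Diels-Alder loss of dinitrogen from the bicyclic adduct of an azine and an alkene.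

Which level does the geometry belong to? The saddle point and the minima on both sides were optimised at B3LYP-D3(BJ)/def2-SVP, in gas phase, and every other level here is a single point on those structures. As a convention, read every energy as electronic energy at B3LYP-D3(BJ)/def2-SVP in the gas phase unless the sentence names something else, and every barrier as measured from the reactant at its lowest located minimum.

How high does the saddle point stand above the bicyclic reactant? The calculation gives a barrier of 9.5 kcal/mol at B3LYP-D3(BJ)/def2-SVP in the gas phase, in electronic energy, above the reactant at its lowest located minimum.

And how do the two ends of the step lie against each other? Between them stands a -33.0 kcal/mol reaction energy at B3LYP-D3(BJ)/def2-SVP in the gas phase, in electronic energy, between the separate, relaxed molecules of the two sides.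

What does a different level make of these same structures? Take PBE0-D3(BJ)/def2-TZVP as the next one. On the saddle point it yields a barrier of 12.0 kcal/mol at PBE0-D3(BJ)/def2-TZVP//B3LYP-D3(BJ)/def2-SVP in the gas phase, in electronic energy, above the reactant at its lowest located minimum. Set against B3LYP-D3(BJ)/def2-SVP, PBE0-D3(BJ)/def2-TZVP//B3LYP-D3(BJ)/def2-SVP raises the barrier, counted from the reactant at its lowest located minimum, by 2.5 kcal/mol, both in electronic energy in the gas phase.

What about the two ends at this same level? For them the single points come to a -29.0 kcal/mol reaction energy at PBE0-D3(BJ)/def2-TZVP//B3LYP-D3(BJ)/def2-SVP in the gas phase, in electronic energy, between the separate, relaxed molecules of the two sides.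

The two remaining levels carry the same basis set and differ in their functional, so they can be read one behind the other. What does M06-2X/6-311+G(d,p) give for the saddle point? The answer is a barrier of 11.3 kcal/mol at M06-2X/6-311+G(d,p)//B3LYP-D3(BJ)/def2-SVP in the gas phase, in electronic energy, above the reactant at its lowest located minimum. Set against B3LYP-D3(BJ)/def2-SVP, M06-2X/6-311+G(d,p)//B3LYP-D3(BJ)/def2-SVP raises the barrier, counted from the reactant at its lowest located minimum, by 1.8 kcal/mol, both in electronic energy in the gas phase. Its figure for the two ends of the step is a -37.3 kcal/mol reaction energy at M06-2X/6-311+G(d,p)//B3LYP-D3(BJ)/def2-SVP in the gas phase, in electronic energy, between the separate, relaxed molecules of the two sides.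

One level is left, ωB97X-D/6-311+G(d,p). What stands there for the breaking of C1-N2 and N7-C3? Its single point on the saddle point comes out as a barrier of 12.9 kcal/mol at ωB97X-D/6-311+G(d,p)//B3LYP-D3(BJ)/def2-SVP in the gas phase, in electronic energy, above the reactant at its lowest located minimum. Set against B3LYP-D3(BJ)/def2-SVP, ωB97X-D/6-311+G(d,p)//B3LYP-D3(BJ)/def2-SVP raises the barrier, counted from the reactant at its lowest located minimum, by 3.4 kcal/mol, both in electronic energy in the gas phase. The ring and the departing dinitrogen, set against the reactant, stand at a -35.4 kcal/mol reaction energy at ωB97X-D/6-311+G(d,p)//B3LYP-D3(BJ)/def2-SVP in the gas phase, in electronic energy, between the separate, relaxed molecules of the two sides.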